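A sceptic looks at the drawing before asking for any number: `NC(=O)c1cc(NC(=O)c2ccc(Cl)nc2)c(N(C[CH:5]=[CH2:7])C(=O)c2ccc(-n3ccccc3=O)cc2)[c:8]c1>>NC(=O)c1cc(NC(=O)c2ccc(Cl)nc2)c2[c:8](c1)[C@H:5]([CH2:7])CN2C(=O)c1ccc(-n2ccccc2=O)cc1`. C8 is a ring carbon with an unpaired electron. One neighbour of C8 is a ring carbon with a hydrogen, and the other bears a tertiary amide nitrogen. The next ring position along carries a secondary amide whose acyl part holds a chloropyridine, and a primary carboxamide sits elsewhere on the same ring. The tertiary nitrogen bears a carbonyl group leading to a phenyl ring with a pyridone on it. The same nitrogen also bears a methylene group, and that methylene carries C5, the inner carbon of a terminal alkene. C7 is the methylene end of this alkene. What happens here is an attack of an aryl radical on an allyl group that closes a five-membered ring. What has to change? C5-C8 forms, and C7-C5 turns into a single bond. In the product, the unpaired electron stands on C7.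

What must be known next? How close do C5 and C8 stand at the saddle point, and how much has C7-C5 stretched there? The transition state has C5-C8 measuring 2.27 Å in the transition state, with C7-C5 measuring 1.35 Å in the transition state. What do these lengths stand against? The reactant has C7-C5 measuring 1.32 Å at the reactant end, and the product has C7-C5 of length 1.48 Å at the path's product end. Beside that stands C5-C8 at 1.53 Å in the path's last minimum.

How high is the barrier to this closure, and where does the step finish? For the energies, barriers start from the starting minimum, as gas-phase free energy (298 K, 1 atm, low modes treated after Grimme). Energies and coordinates stem from a neural network potential named OrbMol v2. The computation yields a 5.5 kcal/mol barrier. The step closes with a reaction energy of -28.4 kcal/mol from start to end of the path. The barrier rests on one starting conformer. The potential stands in for ωB97M-V/def2-TZVPD.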